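The reactant side is one open chain: an ethyl group and an oxide oxygen sit on a nitrogen, and that nitrogen is bonded to a methyl-bearing carbon which continues through a cumulated carbon to a protonated imine end.

`CC(=[C:3]=[NH2+])[N:9]([O-])[CH2:6]C>>C/C(=[C:3](\N)[CH2:6]C)[N:9]=O`

The methylene of the ethyl group changes its partner: C6-N9 breaks and C6-C3 forms, leaving an amino alkene with a nitroso group.

Reactant end of the path, transition state, product end: in that order, the Wiberg orders (IAO basis, at B3LYP-D3(BJ)/def2-SVP) of the bonds that change: C6-C3 0.03, 0.40, 1.01; C6-N9 0.92, 0.36, 0.01.

C6-N9 is the bond from the ethyl methylene to the oxide-bearing nitrogen, and C6-C3 joins the same methylene to the cumulated carbon next to the protonated imine nitrogen. In the calculation, of the bonds that form or break, C6-N9, which breaks, has come furthest at the transition state, 62% of its change in bond order, and C6-C3, which forms, least, 38%.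

Over the bonds that form or break (C6-C3 and C6-N9) the synchronicity at the transition state comes to 0.76; at 1 all of them would have gone through the same share of their change in bond order.

C6-C3 makes up 58% of the stretching of the two forming and breaking bonds in the transition state's imaginary mode (489i cm-1): the largest share.

Atom by atom, the IAO charge, at B3LYP-D3(BJ)/def2-SVP, in e at the reactant end of the path, the transition state, the product end: C3 -0.22, -0.06, 0.18; C6 -0.16, -0.16, -0.25; N9 0.30, 0.15, 0.01.

N9 is the nitrogen that carries the oxide oxygen on the reactant side and stands as the nitroso nitrogen on the product side. On the computed path, the largest shift toward negative charge among the labelled atoms on the way to the transition state is N9's: 0.15 e.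

C3 is the central carbon of the cumulated unit, flanked by the methyl-bearing carbon and the protonated nitrogen, which is drawn as an amino group in the product. By the computed charges, among the labelled atoms C3 has become more positive by 0.16 e on the way to the transition state, more than any other.

For the passage of the ethyl methylene from nitrogen to carbon the calculation finds a 51.7 kcal/mol barrier in electronic energy above the minimum at the reactant end of the path at ωB97M-V/def2-TZVP//B3LYP-D3(BJ)/def2-SVP in the gas phase.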